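Question: for the fragmentation `C[C:3](C)([N:2]=O)[CH:1](O)[CH3:4]>>C[C:3](C)=[CH:1]O.O=[N:2][CH3:4]`, how high is the barrier, how long are the two breaking bonds at the saddle point, and where between reactant and products does the saddle point stand?

The forecaster could see the drawn structures, the list of changing bonds and the kind of calculation asked for. It could see no computed number of any kind. The structures themselves are quickly read. The reactant `C[C:3](C)([N:2]=O)[CH:1](O)[CH3:4]` carries the nitroso group on C3, a carbon that also bears two methyl groups. Its neighbour C1 bears a hydroxyl group and the methyl carbon C4. On the product side stand two molecules, `C[C:3](C)=[CH:1]O` and `O=[N:2][CH3:4]`. Between the two pictures C4-N2 forms, C1-C4 breaks and C3-N2 breaks, while C3-C1 rises to a double bond. The reacting atoms C1, C3, N2 and C4 make up a ring of four atoms at the transition state.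

From this the forecaster reasoned that a four-membered arrangement of this kind should be costly. It thought that a methyl group bridging two atoms as a strongly distorted carbon would add to the cost. The forecaster argued that some features should soften the barrier. It judged the bond between the tertiary carbon and the nitroso nitrogen to be weak, so that this bond could stretch cheaply. In the forecaster's view the hydroxyl group on C1 would stabilise the developing pi system, and the two methyl groups on C3 would support radical or cationic character there. The barrier guessed was the outcome of weighing these two sides.

On the lengths, the forecaster expected C3-N2 to be very much broken, with the nitroso fragment swinging toward the methyl group. It reasoned that the stronger bond C1-C4 should also be substantially stretched, since the methyl group would have to sit between C1 and N2. The forecaster concluded that the transition state should be late, since it expected a reaction costing energy and two heavily elongated breaking bonds.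

The RGD1 data set reports no path followed from this saddle point at a DFT level; it assigned the saddle point to this reaction with a trained classifier. The saddle point and the energies are the set's: electronic energies at B3LYP-D3/TZVP in the gas phase, each side as the set optimised it, each molecule on its own. Ours, at B3LYP-D3(BJ)/def2-SVP on the set's geometries, are the bond orders (Wiberg, IAO basis) and the IAO charges.

The geometry comes before the energies. For the bond that holds the methyl group, the optimised saddle point has a C1-C4 distance of 2.27 Å at the transition state. The forecast of 2.15 Å for C1-C4 is 0.12 Å shorter than the calculated value and counts as a hit. The bond to the nitroso nitrogen is the next to ask about, and here the structure shows a C3-N2 distance of 1.72 Å. On this second length: the forecast of 2.45 Å for C3-N2 is 0.73 Å longer than the calculated value. The new bond completes the ring with a C4-N2 distance of 2.07 Å.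

The bond orders describe the same picture in another measure. The comparison of the two breaking bonds is this: the bond order of C1-C4 at the transition state, 0.35, is smaller than that of C3-N2, 0.66. The forming bond has a C4-N2 bond order of 0.45 at the transition state, and the bond that becomes the double bond of the enol has a C3-C1 bond order of 1.13. As shares of the change between reactant and products, C1-C4 stands at 65% of its change in bond order, and C3-N2 stands at 32% of its change in bond order. For the forming bond, C4-N2 stands at 44% of its change in bond order. C1-C4 is further along than C3-N2 at the transition state. The spread among the bonds is expressed by a synchronicity of 0.80 at the transition state. Averaged over the ring, the three forming and breaking bonds have made 47% of their change in bond order on average at the transition state. As to where the saddle point stands, the blind forecast that the transition state would be late does not hold: the transition state is central.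

The energies remain. The data set has a reaction energy that comes to 20.8 kcal/mol. For the back reaction there is a 37.4 kcal/mol reverse barrier above the separate products. In the forward direction the calculation gives a barrier above the reactant that comes to 58.2 kcal/mol. The blind forecast of 82.0 kcal/mol for the barrier lies 23.8 kcal/mol over the calculated value.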